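Student: What actually happens, bond by bond, in `Cc1cc[c:3](=[O:5])[nH:9]c1.[OH2:8]>>Cc1cc[c:3]([OH:5])[n:9]c1.[OH2:8]`?

Tutor: Begin with the bonds that the drawing asks for. H9-O8 and O5-H8 have to form, and H9-N9 and O8-H8 have to break. C3-O5 is drawn double on the left and drops to a single bond on the right. As drawn, from left to right, this step is a tautomerisation by a 1,3-proton shift over one relay molecule.

Now look at who carries what. Partner A is `Cc1cc[c:3](=[O:5])[nH:9]c1`, which bears H9, C3, O5 and N9, and partner B is `[OH2:8]`, which bears H8 and O8. The ring of partner A has six atoms, and C3 is bonded to both O5 and N9, so a single carbon separates the two sites that exchange hydrogen. The methyl group sits on a ring carbon bonded to neither C3 nor N9. Partner B arrives with H8 on O8 and leaves with the former H9 on O8: the oxygen stays and the hydrogens swap.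

That leaves three questions open. Do the four bonds change in a single sweep, or does an intermediate lie between the two ends? How far has each bond come at the saddle point? And which partner gives up charge on the way?

A word on terms: by bond order is meant the Wiberg bond order in the IAO basis, by charge the IAO charge, at B3LYP-D3(BJ)/ma-def2-SVP (with p functions on hydrogen). Along the path the bonds change in one stage, and along the path O5-H8 and O8-H8 change together.

Now the geometry. The two breaking bonds begin with H9-N9 at 1.02 Å at the reactant end of the path and O8-H8 at 0.99 Å. The saddle point shows 1.34 Å for H9-O8 and 1.09 Å for O5-H8 and 1.19 Å for H9-N9 and 1.41 Å for O8-H8 at the transition state.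

How far has each bond come? On average the four forming and breaking bonds stand at 56% of their change in bond order, and the saddle point is central. For the two bonds to H8, O5-H8 stands at 72% of its change in bond order at the transition state, and O8-H8 stands at 69% of its change in bond order. For the two bonds to H9, H9-O8 stands at 42% of its change in bond order, and H9-N9 stands at 41% of its change in bond order. Set the two hydrogen transfers side by side. At the transition state, O5-H8 is further along than H9-O8, and at the transition state, O8-H8 is further along than H9-N9.

Which partner gives up charge? Partner A has given up 0.16 e of charge at the transition state, and partner B has taken up 0.16 e of charge at the transition state.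

Now the height of the climb. Barriers are counted from the complex of the two partners; unless something else is named they are given in free energy (harmonic, 1 M), in a conductor-like polarizable continuum model of water, at ωB97M-V/def2-TZVP//B3LYP-D3(BJ)/ma-def2-SVP (with p functions on hydrogen); the geometries were optimised in that medium too. The step costs a 14.3 kcal/mol barrier in free energy (harmonic, 1 M) above the complex of the two partners at ωB97M-V/def2-TZVP//B3LYP-D3(BJ)/ma-def2-SVP (with p functions on hydrogen) in a conductor-like polarizable continuum model of water.

What does it take to bend each partner into shape? The electronic distortion energy of partner A at B3LYP-D3(BJ)/ma-def2-SVP (with p functions on hydrogen) in a conductor-like polarizable continuum model of water, 17.0 kcal/mol, is smaller than that of partner B, 51.2 kcal/mol.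

And where does the step end? The calculation puts it at a reaction energy of 3.9 kcal/mol in free energy (harmonic, 1 M) between the minima at the two ends of the path at ωB97M-V/def2-TZVP//B3LYP-D3(BJ)/ma-def2-SVP (with p functions on hydrogen) in a conductor-like polarizable continuum model of water.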